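The forecaster thought at once of a shift of the vinyl group from one carbon to its neighbour. Before I retell the rest, the structures as drawn, so that I can find the atoms again later.

The reactant is `C=[C:1]=[C:6]([C-:2]=[NH2+:7])[CH:5]=C` and the product is `C=[C:1]([C:6]#[C:2][NH2:7])[CH:5]=C`. In the reactant C6 carries three things: the cumulated double bond to C1, the vinyl carbon C5, and C2. C2 is drawn with a negative formal charge and a double bond to N7, which is drawn with a positive formal charge. In the product there are no formal charges. C5 now hangs on C1, and N7 is a plain amino nitrogen on a triple bond. What has to happen is this. C1-C5 forms. C5-C6 breaks. The other three labelled bonds, N7-C2, C6-C2 and C1-C6, only shift in order. C1, C5 and C6 make up a three-membered ring at the transition state, while N7-C2 lies outside that ring.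

Now the forecast. The forecaster pictured a single bridged arrangement in which the migrating carbon would be partly bonded to both of its partners. It reasoned that the driving force should be large, since a charge-separated reactant would give way to a neutral conjugated product. It thought that the lone pair on the anionic carbon would slide into the bond next to it at small cost, and that this push would expel the migrating group. The forecaster argued that a vinyl group could use its own double bond to support the bridge, so the barrier should sit under that of an alkyl shift. It also assumed that the central carbon of the cumulated unit would be ready to accept the incoming group. From the large release of energy the forecaster inferred that the saddle point would look like the reactant. The breaking bond was expected to be stretched only somewhat, and the forming bond was expected to be still long. For the barrier it guessed a moderate value, which it thought should lie under what a neutral analogue would need.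

On to the calculation, geometry ahead of energy. The optimised saddle point has C1-C5 at 1.80 Å at the transition state, against C1-C5 at 1.48 Å at the product end of the path. For this forming bond, the blind forecast of 2.05 Å for C1-C5 at the transition state is 0.25 Å longer than the calculated value. The bond that has to go starts out as C5-C6 at 1.49 Å at the reactant end of the path, and the saddle point has C5-C6 at 1.57 Å at the transition state. The forecast of 1.65 Å for C5-C6 is 0.08 Å longer than the calculated value and counts as a hit.

Next question for my notes: how far along is each bond in terms of bond order? A convention comes in here: by bond order is meant the Wiberg bond order in the IAO basis, by charge the IAO charge, at B3LYP-D3(BJ)/def2-SVP. The three-membered ring contains C1-C5 with a bond order of 0.49 at the transition state and C5-C6 with a bond order of 0.75. In terms of progress, C1-C5 stands at 46% of its change in bond order, and C5-C6 stands at 28% of its change in bond order. The computed average is worth keeping too: on average the two forming and breaking bonds stand at 37% of their change in bond order. The bonds that only shift in order are N7-C2 with a bond order of 1.54, C6-C2 with a bond order of 1.42 and C1-C6 with a bond order of 1.46. Where the saddle point lies on the path is then the thing to ask, and the blind forecast that the transition state would be early holds: the saddle point is early.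

Energies at the end. One note on conventions: what follows is electronic energy at M06-2X/def2-TZVP on geometries from B3LYP-D3(BJ)/def2-SVP in the gas phase wherever nothing else is named, with each barrier counted from the minimum at the reactant end of the path. The two minima are linked by a reaction energy in electronic energy between the minima at the two ends of the path at M06-2X/def2-TZVP//B3LYP-D3(BJ)/def2-SVP in the gas phase that comes to -31.4 kcal/mol. The climb to the bridged structure is a barrier in electronic energy above the minimum at the reactant end of the path at M06-2X/def2-TZVP//B3LYP-D3(BJ)/def2-SVP in the gas phase that comes to 35.8 kcal/mol. On that number, the blind forecast of 18.0 kcal/mol for the barrier in electronic energy above the minimum at the reactant end of the path at M06-2X/def2-TZVP//B3LYP-D3(BJ)/def2-SVP in the gas phase lies 17.8 kcal/mol under the calculated value.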